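Two bonds are at stake in `c12ccccc1[C@@H]1C[C@@H]3C[C@H]2C[C@](C1)(C3)[N:4](C)C.C[CH2:8][Br:6]>>[C@@]12(C[C@@H]3C[C@@H](c4ccccc4[C@@H](C3)C2)C1)[N+:4](C)([CH2:8]C)C.[Br-:6]`: N4-C8 forms and C8-Br6 breaks. The step is a displacement of halide from an alkyl halide by a tertiary amine. In the reactants N4 carries two methyl groups and one ring carbon of the polycyclic frame of the substrate, and C8 is the methylene carbon of the bromoethane, bonded to Br6. In the products N4 bears four carbon groups and a formal positive charge, and Br6 stands alone as bromide. As a synthetic chemist I ask one plain thing: how large is the barrier? Behind that stand two further questions. Which kind of energy is meant, and from which zero is it counted?

For the energies below, this is the setting: gas-phase electronic energy, with barriers measured from the separated molecules, where nothing else is named. The energies and geometries stem from OrbMol v2 (a neural network potential). The calculation finds a 26.0 kcal/mol barrier, in electronic energy, above the isolated molecules for this step. That is the bare electronic energy. What does the same saddle point look like as a free energy? The treatment of low modes after Grimme gives each vibration an entropy between that of a harmonic oscillator and that of a free rotor, closer to the rotor the softer the vibration, while zero-point energy and enthalpy stay harmonic. The barrier measured from the separate molecules rises by 15.0 kcal/mol once free energy (1 atm, 298 K, low modes after Grimme) takes the place of electronic energy. For this step that comes to a 41.0 kcal/mol barrier, in free energy, above the separated molecules. The barrier rests on one starting conformer.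

Now the zero. Two molecules that meet can be counted as separate, or as one bound unit at the reactant side of the step, and that second minimum is a zero of its own. There the computation returns a 30.3 kcal/mol barrier, in electronic energy, above the complex of both partners. From the partners' complex the electronic barrier is 4.3 kcal/mol higher than from the isolated molecules. In free energy the step shows a 33.5 kcal/mol barrier, in free energy, above the partners' complex. The potential aims to copy ωB97M-V/def2-TZVPD.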